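`C[O:5][CH2:7]/[C:8](C)=[CH:1]/C`

In the reactant the methylene carbon C7 bears a methoxy group through O5 and stands next to C8, which carries a methyl group and a double bond to C1, and C1 in turn carries one hydrogen and a methyl group: `C[O:5][CH2:7]/[C:8](C)=[CH:1]/C>>C[O:5][CH:1](C)[C:8](C)=[CH2:7]`. In this step, as in every member of its class, a carbon-oxygen bond forms, a carbon-oxygen bond breaks, a carbon-carbon single bond becomes a double bond and a carbon-carbon double bond becomes a single bond; the members are steps that start from one molecule, all from two public data sets and recomputed here. In the steps of one class the same bonds change and the same ones share an atom; the members have at most 10 non-hydrogen atoms.

The reactant is an open-chain ether with one carbon-carbon double bond. O5 bears a methyl group besides C7. The drawing places C7 and the methyl group of C1 on opposite sides of the C8-C1 double bond. C7, C8 and C1 make a chain of three carbons with C8 in the middle, and O5 is bonded to one end of it. Between the two structures C7-O5 breaks and C1-O5 forms, a new bond at the other end of the chain. C8-C1 drops to a single bond, and C7-C8 rises to a double bond. At the saddle point C1, C8, C7 and O5 form a ring of four atoms. In the product C1 is a stereocentre, drawn with open configuration, bearing the oxygen, a methyl group, one hydrogen and C8, and C7 is a methylene end.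

In this class one molecule passes through the saddle point; level, geometries and harmonic frequencies: B3LYP-D3(BJ)/def2-SVP, gas phase; both barriers count from the minimum at the reactant end of the path. A barrier with zero-point energy is the electronic barrier plus the change in the energy that vibrations retain at absolute zero. -3.4 kcal/mol: that is the correction of this step, whose barrier is 64.8 kcal/mol in electronic energy and 61.4 kcal/mol with zero-point energy. In the 284 steps counted for this class the median correction is -2.5 kcal/mol, four in five from -3.2 kcal/mol to -1.6 kcal/mol; this step's correction lies under that range. On a further step of the class take 2.5 kcal/mol off the electronic barrier and keep a margin of 0.9 kcal/mol: that held in at least four of five counted steps. Applied here the rule yields 62.3 kcal/mol, the calculation 61.4 kcal/mol; that leaves 0.9 kcal/mol, which is inside the margin; the margin is the greater distance from the median to an end of the range, so a step past the end nearer the median may still fall inside it.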